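The ring in which the bonds change holds six reacting atoms at the saddle point, in a chair, and they can be picked out of the labelled step `FC(F)(F)[C:9]([O:3][C@H:2](C1CC1)[CH:1]=[CH2:8])=[NH:6]>>FC(F)(F)[C:9](=[O:3])[NH:6][CH2:8]/[CH:1]=[CH:2]/C1CC1`. As drawn, from left to right, this step is a [3,3]-sigmatropic rearrangement of an allylic imidate to an amide (the Overman type). Walk round the drawn reactant: O3 stands between C2 and C9, C9 carries N6 by a double bond, and C1 and C8 are the alkene carbons joined to C2. What has to change? The new bond N6-C8 forms and O3-C2 breaks. C9-O3 rises to a double bond, C2-C1 rises to a double bond, N6-C9 drops to a single bond and C1-C8 drops to a single bond. The trifluoromethyl group stays on C9 and the cyclopropyl ring stays on C2.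

None of that says what the step costs, and a sceptic asks what any such number rests on. The saddle point and the minima on both sides were optimised at B3LYP-D3(BJ)/def2-SVP in the gas phase, and every other level here is a single point on those geometries. How high is the barrier at each level? What reaction energy goes with it? How far does each barrier stand from the value at the geometry's own level?

One convention comes ahead of any energy: barriers are counted from the reactant at its lowest located minimum; unless something else is named they are given in electronic energy, in the gas phase, at B3LYP-D3(BJ)/def2-SVP. The reference number is a 28.4 kcal/mol barrier in electronic energy above the reactant at its lowest located minimum at B3LYP-D3(BJ)/def2-SVP in the gas phase.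

What does the step need once the dispersion term is taken out? The calculation has a 30.5 kcal/mol barrier in electronic energy above the reactant at its lowest located minimum at B3LYP/def2-SVP//B3LYP-D3(BJ)/def2-SVP in the gas phase. A change of basis set alone brings a 26.4 kcal/mol barrier in electronic energy above the reactant at its lowest located minimum at B3LYP-D3(BJ)/6-31G(d)//B3LYP-D3(BJ)/def2-SVP in the gas phase. A change of functional on the original basis set comes with a 32.8 kcal/mol barrier in electronic energy above the reactant at its lowest located minimum at PBE0-D3(BJ)/def2-SVP//B3LYP-D3(BJ)/def2-SVP in the gas phase. The two remaining levels change functional and basis set at once. One of them gives a 33.3 kcal/mol barrier in electronic energy above the reactant at its lowest located minimum at ωB97X-D/def2-TZVP//B3LYP-D3(BJ)/def2-SVP in the gas phase. The other gives a 33.2 kcal/mol barrier in electronic energy above the reactant at its lowest located minimum at ωB97M-V/def2-TZVP//B3LYP-D3(BJ)/def2-SVP in the gas phase.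

Now the reaction energies, in the same order. The calculation places the two sides at a -19.4 kcal/mol reaction energy in electronic energy between the separate, relaxed molecules of the two sides at B3LYP-D3(BJ)/def2-SVP in the gas phase. Next stand a -20.3 kcal/mol reaction energy in electronic energy between the separate, relaxed molecules of the two sides at B3LYP/def2-SVP//B3LYP-D3(BJ)/def2-SVP in the gas phase and a -18.3 kcal/mol reaction energy in electronic energy between the separate, relaxed molecules of the two sides at B3LYP-D3(BJ)/6-31G(d)//B3LYP-D3(BJ)/def2-SVP in the gas phase. Then come a -20.7 kcal/mol reaction energy in electronic energy between the separate, relaxed molecules of the two sides at PBE0-D3(BJ)/def2-SVP//B3LYP-D3(BJ)/def2-SVP in the gas phase and a -19.1 kcal/mol reaction energy in electronic energy between the separate, relaxed molecules of the two sides at ωB97X-D/def2-TZVP//B3LYP-D3(BJ)/def2-SVP in the gas phase. The series closes with a -16.4 kcal/mol reaction energy in electronic energy between the separate, relaxed molecules of the two sides at ωB97M-V/def2-TZVP//B3LYP-D3(BJ)/def2-SVP in the gas phase.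

How far apart, then, do the barriers stand, level by level? What does the dispersion term contribute? At B3LYP-D3(BJ)/def2-SVP, in electronic energy, the D3(BJ) dispersion term lowers the barrier, counted from the reactant at its lowest located minimum, by 2.1 kcal/mol. For the change of basis set, going from B3LYP-D3(BJ)/def2-SVP to B3LYP-D3(BJ)/6-31G(d)//B3LYP-D3(BJ)/def2-SVP, in electronic energy in the gas phase, lowers the barrier, counted from the reactant at its lowest located minimum, by 2.0 kcal/mol. For the change of functional, going from B3LYP-D3(BJ)/def2-SVP to PBE0-D3(BJ)/def2-SVP//B3LYP-D3(BJ)/def2-SVP, in electronic energy in the gas phase, raises the barrier, counted from the reactant at its lowest located minimum, by 4.4 kcal/mol. Of the two remaining levels, the one taken up next gives this account: going from B3LYP-D3(BJ)/def2-SVP to ωB97X-D/def2-TZVP//B3LYP-D3(BJ)/def2-SVP, in electronic energy in the gas phase, raises the barrier, counted from the reactant at its lowest located minimum, by 4.9 kcal/mol. The series closes on the barrier as well: going from B3LYP-D3(BJ)/def2-SVP to ωB97M-V/def2-TZVP//B3LYP-D3(BJ)/def2-SVP, in electronic energy in the gas phase, raises the barrier, counted from the reactant at its lowest located minimum, by 4.7 kcal/mol.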